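Notes to self on the fork in this cycloaddition. Start with what sits where. In `Cl[C:9]#[N+:1][O-:5]` the chlorine is on C9, C9 is triple-bonded to N1, and N1 carries O5, the atom with the formal negative charge. The two ends of this three-atom unit are C9, with a chlorine on it, and O5, with nothing else on it. In `COC(=O)[C:3](Br)=[CH2:6]` the double bond runs between C3 and C6. C3 carries a bromine and the ester group, and it has no hydrogen. C6 is a bare methylene end.

Each end of the alkene can meet each end of the other partner, and that gives two ways to close a ring. On the substituted carbon at oxygen path, `Cl[C:9]#[N+:1][O-:5].COC(=O)[C:3](Br)=[CH2:6]>>COC(=O)[C@:3]1(Br)[O:5][N:1]=[C:9](Cl)[CH2:6]1`, C9-C6 forms and O5-C3 forms. On the substituted carbon at carbon path, `Cl[C:9]#[N+:1][O-:5].COC(=O)[C:3](Br)=[CH2:6]>>COC(=O)[C@@:3]1(Br)[C:9](Cl)=[N:1][O:5][CH2:6]1`, C9-C3 forms and O5-C6 forms. In both, C3-C6 drops to a single bond, and each drawn product has a double bond between C9 and N1 inside a five-membered ring. The pairing of the atoms is what differs. In `COC(=O)[C@@:3]1(Br)[CH2:6][C:9](Cl)=[N:1][O:5]1` C3 sits next to O5, and the chlorine-bearing C9 sits next to C6. In `COC(=O)[C@:3]1(Br)[CH2:6][O:5][N:1]=[C:9]1Cl` C3 sits next to the chlorine-bearing C9, and C6 sits next to O5.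

The forecaster reasoned that two arguments would point the same way. The forecaster argued that C9-C3 would join two substituted atoms, with the chlorine on C9 colliding with the bromine and the ester group on C3. It reasoned that O5 would be a small partner for C3 and that the bare C6 would take C9. The forecaster thought that C6 would carry the biggest coefficient of the highest occupied orbital and that it would be the natural partner for the carbon end of the other molecule. The forecaster expected that the substituted carbon at oxygen path would have the lower barrier, and that a clear gap would separate the two, coming mainly from the collision in the other path.

Energies are given in electronic energy at ωB97M-V/def2-TZVP//B3LYP-D3(BJ)/def2-SVP in the gas phase, unless something else is named, and a barrier is counted from the separated molecules. The blind forecast that the substituted carbon at oxygen path would have the lower barrier holds: the barrier in electronic energy above the separated molecules at ωB97M-V/def2-TZVP//B3LYP-D3(BJ)/def2-SVP in the gas phase on the substituted carbon at oxygen path, 7.1 kcal/mol, is lower than that on the substituted carbon at carbon path, 8.8 kcal/mol. On the size of the gap, the blind forecast of 3.0 kcal/mol for the gap by which the substituted carbon at oxygen path would lie below the other, both barriers taken in electronic energy above the separated molecules at ωB97M-V/def2-TZVP//B3LYP-D3(BJ)/def2-SVP in the gas phase, came out 1.3 kcal/mol too large, which counts as a hit.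

Now the transition states themselves. In both, the ester carbonyl group is s-cis to the reacting C3-C6 double bond, and in each the reacting atoms form a ring of five atoms. The bond orders are of Wiberg's kind, in the IAO basis and the charges are IAO charges, at B3LYP-D3(BJ)/def2-SVP.

Take the substituted carbon at oxygen path, where C9 pairs with C6 and O5 pairs with C3. Here C9-C6 has covered 28% of the way to its product bond order at the transition state of the substituted carbon at oxygen path, and O5-C3 has covered 14% of the way to its product bond order. The two alkene carbons at that point carry a charge of -0.27 e on C6 and a charge of -0.10 e on C3.

Same questions for the substituted carbon at carbon path, with the pairs swapped. C9-C3 has covered 24% of the way to its product bond order at the transition state of the substituted carbon at carbon path, and O5-C6 has covered 28% of the way to its product bond order. At the transition state of the substituted carbon at carbon path, O5-C6 and C9-C3 are about equally far along. Its two alkene carbons carry a charge of -0.13 e on C3 at the transition state of the substituted carbon at carbon path and a charge of -0.21 e on C6.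

On the fork itself, the substituted carbon at oxygen path is favoured over the substituted carbon at carbon path, of the paths computed. In numbers, the barrier in electronic energy above the separated molecules at ωB97M-V/def2-TZVP//B3LYP-D3(BJ)/def2-SVP in the gas phase of the substituted carbon at oxygen path lies 1.7 kcal/mol below that of the substituted carbon at carbon path.

Next, the two saddle points side by side. On their position along the path, the transition state is early in both paths. For the atoms of the three-atom unit, the two paths are about the same in the charge on C9 and the charge on O5, all at the transition state.

Then the two drawn products, each with C3 carrying the bromine and the ester group. For the whole reaction, the reaction energy in electronic energy between the separate, relaxed molecules of the two sides at ωB97M-V/def2-TZVP//B3LYP-D3(BJ)/def2-SVP in the gas phase on the substituted carbon at carbon path, -55.5 kcal/mol, is higher than that on the substituted carbon at oxygen path, -60.3 kcal/mol.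

Back at the two saddle points, the barrier in electronic energy above the separated molecules at B3LYP-D3(BJ)/def2-SVP in the gas phase on the substituted carbon at carbon path, 4.0 kcal/mol, is higher than that on the substituted carbon at oxygen path, 1.7 kcal/mol.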